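We put the step on the board: `FC(F)(F)[C+]([CH:9]=[CH2:7])[C:4](F)=[CH2:1]>>FC(F)(F)C1=[C:4](F)[CH2:1][CH2:7][CH+:9]1`. The central cationic carbon carries no label, and it bears the trifluoromethyl group and two arms. One arm is the vinyl unit, with one hydrogen on C9 and a methylene end at C7. The other arm runs through C4, which bears a fluorine, to the methylene end at C1. These two methylene ends are the reacting atoms, and C7-C1 forms. C7-C9 drops to a single bond, C4-C1 drops to a single bond, and the bond between the central carbon and C4 rises to a double bond. The drawn product is a ring of five atoms, with its positive charge on C9 and the trifluoromethyl group still on the formerly central carbon.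

The step drawn here, read from left to right, is a 4 pi electrocyclic ring closure of a pentadienyl cation.

How high is the climb to the saddle point? And when we say "the barrier", which number do we mean? We need to fix our terms here. Barriers are counted from the reactant at its lowest located minimum; unless something else is named they are given in electronic energy, in the gas phase, at ωB97M-V/def2-TZVP//B3LYP-D3(BJ)/def2-SVP. On that count, the closure has a barrier of 4.6 kcal/mol in electronic energy above the reactant at its lowest located minimum at ωB97M-V/def2-TZVP//B3LYP-D3(BJ)/def2-SVP in the gas phase.

Now we hold the saddle point and the reactant in place and walk through the kinds of energy. Next on the board goes a barrier of 4.2 kcal/mol in electronic energy with zero-point energy above the reactant at its lowest located minimum at ωB97M-V/def2-TZVP//B3LYP-D3(BJ)/def2-SVP in the gas phase.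

The enthalpy of activation is the enthalpy of the saddle point counted from that of the reactant, with vibrational zero-point energy, thermal energy and the pressure-volume term included. For this quantity the calculation has a barrier of 3.7 kcal/mol in enthalpy above the reactant at its lowest located minimum at ωB97M-V/def2-TZVP//B3LYP-D3(BJ)/def2-SVP in the gas phase.

The following line on the board carries a barrier of 4.8 kcal/mol in free energy (harmonic, 1 atm) above the reactant at its lowest located minimum at ωB97M-V/def2-TZVP//B3LYP-D3(BJ)/def2-SVP in the gas phase. The low modes get their own treatment in a barrier of 4.6 kcal/mol in free energy (low modes after Grimme, 1 atm) above the reactant at its lowest located minimum at ωB97M-V/def2-TZVP//B3LYP-D3(BJ)/def2-SVP in the gas phase. The standard state is the remaining choice, and it appears in a barrier of 4.8 kcal/mol in free energy (harmonic, 1 M) above the reactant at its lowest located minimum at ωB97M-V/def2-TZVP//B3LYP-D3(BJ)/def2-SVP in the gas phase and in a barrier of 4.6 kcal/mol in free energy (low modes after Grimme, 1 M) above the reactant at its lowest located minimum at ωB97M-V/def2-TZVP//B3LYP-D3(BJ)/def2-SVP in the gas phase.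

What happens when the geometries stay and the method changes? The barrier in electronic energy above the reactant at its lowest located minimum in the gas phase, always with the saddle point and the minima on both sides as optimised at B3LYP-D3(BJ)/def2-SVP, comes to 7.8 kcal/mol at B3LYP-D3(BJ)/def2-SVP, 8.2 kcal/mol at B3LYP/6-31G(d), 7.6 kcal/mol at M06-2X/6-31G(d), 6.1 kcal/mol at PBE0-D3(BJ)/def2-SVP and 4.6 kcal/mol at ωB97M-V/def2-TZVP. We can take the comparisons with the geometry's own level one at a time. Going from B3LYP-D3(BJ)/def2-SVP to B3LYP/6-31G(d)//B3LYP-D3(BJ)/def2-SVP, in electronic energy in the gas phase, moves the barrier, counted from the reactant at its lowest located minimum, by 0.4 kcal/mol, which counts as about the same. Next in line, going from B3LYP-D3(BJ)/def2-SVP to M06-2X/6-31G(d)//B3LYP-D3(BJ)/def2-SVP, in electronic energy in the gas phase, moves the barrier, counted from the reactant at its lowest located minimum, by 0.2 kcal/mol, which counts as about the same. The third comparison completes the set: going from B3LYP-D3(BJ)/def2-SVP to PBE0-D3(BJ)/def2-SVP//B3LYP-D3(BJ)/def2-SVP, in electronic energy in the gas phase, lowers the barrier, counted from the reactant at its lowest located minimum, by 1.7 kcal/mol.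

That leaves the question of where the step leads. The step shows a reaction energy in electronic energy between the minima at the two ends of the path at B3LYP-D3(BJ)/def2-SVP in the gas phase that comes to -36.3 kcal/mol. It also shows a reaction energy in electronic energy between the minima at the two ends of the path at ωB97M-V/def2-TZVP//B3LYP-D3(BJ)/def2-SVP in the gas phase that comes to -41.6 kcal/mol.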